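Student: How high is the barrier when these two molecules join, and what can related reactions tell me about it?

Tutor: Let us begin with another question: what can be said about this barrier before anything is computed for this molecule? What we have for a start is the drawings. One reactant is `N[N:6]=[C:5]=O`, in which N6 carries an amino group and is doubly bonded to C5, and C5 is doubly bonded to an oxygen atom as well. The other reactant is `N[CH:9]=[O:7]`, where C9 bears an amino group and a double bond to O7. The product is `N[N:6]1[C:5](=O)[O:7][CH:9]1N`, a ring of four atoms: N6, C5, O7 and C9. To close it, N6-C9 forms and C5-O7 forms. Within the ring, C9-O7 drops to a single bond and N6-C5 drops to a single bond. The second oxygen on C5 stays outside the ring, doubly bonded as it was.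

How high is the climb for this case itself? A word on conventions is needed: barriers are counted from the complex of the two partners; unless something else is named they are given in electronic energy, in the gas phase, at ωB97M-V/def2-TZVP//B3LYP-D3(BJ)/def2-SVP. For this pair of molecules the calculation finds a barrier of 20.8 kcal/mol in electronic energy above the complex of the two partners at ωB97M-V/def2-TZVP//B3LYP-D3(BJ)/def2-SVP in the gas phase. The product then lies at a reaction energy of -5.0 kcal/mol in electronic energy between the minima at the two ends of the path at ωB97M-V/def2-TZVP//B3LYP-D3(BJ)/def2-SVP in the gas phase.

Now pretend that we did not have that number. Which relatives can we lean on?

What makes these reactions one class: N6-C9 and C5-O7 form, and C9-O7 and N6-C5 change their bond order; two reactant molecules; the RGD1 data set, computed anew at B3LYP-D3(BJ)/def2-SVP. Nothing else is shared by rule. The numbers of the class are counted over the 34 reactions of this class from the RGD1 data set that we have computed anew, each with a path of our own that joins its two ends.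

Over that set we find a median barrier of the class of 41.6 kcal/mol in electronic energy above the complex of the two partners. That median is the anchor; it is not this reaction's barrier. How good is the card for our reaction when our reaction is kept out of the count? Here the class card's estimate of 42.1 kcal/mol for the barrier in electronic energy above the complex of the two partners at ωB97M-V/def2-TZVP//B3LYP-D3(BJ)/def2-SVP in the gas phase, made without this reaction, came out 21.3 kcal/mol too high. How reliable is such an estimate across the set? The test of the card yields a mean absolute error of 10.0 kcal/mol for the card's own estimate of the barrier in electronic energy (the median of the other members), each member left out in turn, and for 18% of the members the left-out estimate lies within two kcal/mol of the calculated barrier.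

Last, the geometry. How long are the two new bonds at the saddle points of the set? The card has a median N6-C9 length of 1.96 Å at the transition states of the class, with a 90th-percentile N6-C9 length of 2.22 Å. For the other bond it has a median C5-O7 length of 1.83 Å, with a 10th-percentile C5-O7 length of 1.61 Å. Turned into estimates for our case, the class card's estimate of 1.94 Å for N6-C9 at the transition state, made without this reaction, came out 0.30 Å too short, and the class card's estimate of 1.84 Å for C5-O7 at the transition state, made without this reaction, came out 0.20 Å too long. The optimised saddle point of this reaction itself has 2.24 Å for N6-C9 and 1.64 Å for C5-O7 at the transition state. Which of the two bonds has come further there? A note on terms: by bond order is meant the Wiberg bond order in the IAO basis, at B3LYP-D3(BJ)/def2-SVP. By that measure, C5-O7 is further along than N6-C9 at the transition state, and the saddle point is early.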